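`C[CH:6]=[N+:8]=[N-:3].CN(C)[CH:2]=[CH2:1]`

Note to self, structures before anything else: a methyl group and one hydrogen sit on C6, the diazo carbon; a dimethylamino group and one hydrogen sit on C2 of the alkene; C1 is a bare methylene end. The step as drawn: `C[CH:6]=[N+:8]=[N-:3].CN(C)[CH:2]=[CH2:1]>>CN(C)[C@H:2]1[C@H:6](C)[N:8]=[N:3][CH2:1]1`. The step drawn here, read from left to right, is a 1,3-dipolar cycloaddition of a diazo compound to an alkene. On the left, the diazo compound is the chain C6, N8, N3, with a positive formal charge on N8 and a negative one on N3, and the alkene is C2 double-bonded to C1. On the right stands one molecule with no formal charges, a ring of five atoms running C2, C6, N8, N3, C1, with N8 and N3 joined by a double bond. Two bonds are new: C6-C2 forms, and N3-C1 closes the ring. C2-C1 drops to a single bond, and C6-N8 drops to a single bond. In the product, C2 and C6 are stereocentres, both drawn with a defined configuration. A reaction energy is the difference between the separate, relaxed molecules of the two sides; all energies are electronic energies in the gas phase; one set of geometries, optimised at B3LYP-D3(BJ)/def2-SVP, serves both levels. The reaction energy of this step is -27.9 kcal/mol at B3LYP-D3(BJ)/def2-SVP, -24.3 kcal/mol at B3LYP-D3(BJ)/def2-TZVP; the shift is +3.6 kcal/mol. Over 719 counted steps of this class, the shift has its median at +4.7 kcal/mol; +3.8 kcal/mol to +6.3 kcal/mol holds eight of ten; this step, one of those counted, lies under that span. With a further step of this class in hand, the estimate of the reaction energy at B3LYP-D3(BJ)/def2-TZVP is the value at B3LYP-D3(BJ)/def2-SVP plus 4.7 kcal/mol, allowing 1.6 kcal/mol (how far that span reaches from its median); the margin is on the shift between the two levels alone, not on how accurate either level is. This step by the rule: -27.9 kcal/mol plus 4.7 kcal/mol comes to -23.2 kcal/mol, against -24.3 kcal/mol at B3LYP-D3(BJ)/def2-TZVP, a gap of 1.1 kcal/mol, inside the margin; a step beyond the span's end nearer the median can still lie inside the margin, which is the span's longer side. This step's reaction energy is better taken from ωB97M-V/def2-TZVP, which on the same geometries gives -35.4 kcal/mol.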